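Take the reaction as drawn, `FC(F)[C:3]#[N+:5][S-:2].C[C:1](c1cccnc1)=[CH2:6]>>C[C@:1]1(c2cccnc2)[S:2][N:5]=[C:3](C(F)F)[CH2:6]1`, and look at what sits on the reacting atoms. The nitrile carbon C3 carries a difluoromethyl group. Next to it stands N5 with the formal positive charge, and the end atom S2 has the formal negative charge. On the alkene, C1 carries a methyl group and a pyridyl ring, while C6 is a plain methylene end. Two bonds form, C3-C6 and S2-C1. C6-C1 drops to a single bond, and C3-N5 goes from triple to double as drawn. The product holds a five-membered ring with sulfur and nitrogen bonded to each other.

As drawn, from left to right, this step is a 1,3-dipolar cycloaddition of a nitrile sulfide to an alkene.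

The forecaster reasoned that a nitrile sulfide is a high-energy, weakly bound partner, so the barrier should be low. The forecaster thought the difluoromethyl group would make this partner more electrophilic and help a largely neutral alkene engage. A quaternary centre forming at C1 should add a penalty. The forecaster expected a strongly exothermic step because two sigma bonds and a stable ring would replace an alkene pi bond and weak dipole bonding.

For the energies, the level is ωB97M-V/def2-TZVP//B3LYP-D3(BJ)/def2-SVP in the gas phase and the energies are given in electronic energy, unless something else is named; a barrier is counted from the separated molecules. The calculation gives a barrier of 4.5 kcal/mol in electronic energy above the separated molecules at ωB97M-V/def2-TZVP//B3LYP-D3(BJ)/def2-SVP in the gas phase. The blind forecast of 11.0 kcal/mol for the barrier in electronic energy above the separated molecules at ωB97M-V/def2-TZVP//B3LYP-D3(BJ)/def2-SVP in the gas phase was 6.5 kcal/mol too high.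

That is one reading of the saddle point, and a chemist will meet others. Zero-point energy comes next, with a barrier of 5.4 kcal/mol in electronic energy with zero-point energy above the separated molecules at ωB97M-V/def2-TZVP//B3LYP-D3(BJ)/def2-SVP in the gas phase. Enthalpy brings a barrier of 5.1 kcal/mol in enthalpy above the separated molecules at ωB97M-V/def2-TZVP//B3LYP-D3(BJ)/def2-SVP in the gas phase. Free energy is the next reading, and it shows a barrier of 18.5 kcal/mol in free energy (harmonic, 1 atm) above the separated molecules at ωB97M-V/def2-TZVP//B3LYP-D3(BJ)/def2-SVP in the gas phase.

Grimme's treatment of low modes gives each vibration an entropy between that of a harmonic oscillator and that of a free rotor, closer to the rotor the softer the vibration, and it leaves zero-point energy and enthalpy harmonic. With this treatment the step has a barrier of 19.2 kcal/mol in free energy (low modes after Grimme, 1 atm) above the separated molecules at ωB97M-V/def2-TZVP//B3LYP-D3(BJ)/def2-SVP in the gas phase.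

The standard state is the remaining choice. The harmonic treatment then gives a barrier of 16.6 kcal/mol in free energy (harmonic, 1 M) above the separated molecules at ωB97M-V/def2-TZVP//B3LYP-D3(BJ)/def2-SVP in the gas phase. The treatment after Grimme gives a barrier of 17.3 kcal/mol in free energy (low modes after Grimme, 1 M) above the separated molecules at ωB97M-V/def2-TZVP//B3LYP-D3(BJ)/def2-SVP in the gas phase.

Everything so far starts from the separated molecules. The count can also begin at a second starting point. From there the calculation has a barrier of 10.5 kcal/mol in electronic energy above the complex of the two partners at ωB97M-V/def2-TZVP//B3LYP-D3(BJ)/def2-SVP in the gas phase. The same start gives a barrier of 12.9 kcal/mol in free energy (harmonic, 1 M) above the complex of the two partners at ωB97M-V/def2-TZVP//B3LYP-D3(BJ)/def2-SVP in the gas phase.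

Now to where the step leads. The path shows a -42.0 kcal/mol reaction energy in electronic energy between the minima at the two ends of the path at B3LYP-D3(BJ)/def2-SVP in the gas phase. The path also shows a -52.2 kcal/mol reaction energy in electronic energy between the minima at the two ends of the path at ωB97M-V/def2-TZVP//B3LYP-D3(BJ)/def2-SVP in the gas phase. The two sides have a -58.1 kcal/mol reaction energy in electronic energy between the separate, relaxed molecules of the two sides at ωB97M-V/def2-TZVP//B3LYP-D3(BJ)/def2-SVP in the gas phase. The blind forecast of -44.0 kcal/mol for the reaction energy in electronic energy between the separate, relaxed molecules of the two sides at ωB97M-V/def2-TZVP//B3LYP-D3(BJ)/def2-SVP in the gas phase was 14.1 kcal/mol too high.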